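`CC[C:8]#[N+:1][O-:4].C[C:3](C=O)=[CH2:9]`

Question: what does exchanging the formyl group on C3 for an acetamido group do to the barrier and the transition state of this cycloaddition?

Both members start from the nitrile oxide `CC[C:8]#[N+:1][O-:4]`, whose carbon C8 carries an ethyl group and is joined to N1, with the terminal oxygen O4 on N1. The alkene partner is `[CH2:9]=[C:3](C)C=O` in the formyl member and `[CH2:9]=[C:3](C)NC(C)=O` in the acetamido member. In each alkene, C3 carries a methyl group and the varied group, and C9 is the methylene end of the double bond C3-C9. The formyl member joins C3 to the carbon of the formyl group, and the acetamido member joins C3 to the amide nitrogen. The two reactions as drawn are `CC[C:8]#[N+:1][O-:4].C[C:3](C=O)=[CH2:9]>>CC[C:8]1=[N:1][O:4][CH2:9][C@@:3]1(C)C=O` and `CC[C:8]#[N+:1][O-:4].CC(=O)N[C:3](C)=[CH2:9]>>CC[C:8]1=[N:1][O:4][CH2:9][C@:3]1(C)NC(C)=O`. C8-C3 forms, O4-C9 forms, C3-C9 drops to a single bond, C8-N1 drops from a triple to a double bond, and a five-membered ring closes. The one change sits directly on C3, an atom of a forming bond.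

The forecaster reasoned that electronics would separate the two members. From the structures one would expect the formyl group to pull density out of the alkene and to lower its empty orbital. The forecaster reasoned that the filled orbital of the nitrile oxide could then interact with that orbital more strongly. The forecaster judged that the amide nitrogen would be a weak donor and that the acetamido group would offer the alkene less electronic help. The forecaster expected the formyl member to have the lower barrier, and it guessed a size for the gap between the two.

Unless something else is named, an energy here is an electronic energy at ωB97M-V/def2-TZVP on geometries from B3LYP-D3(BJ)/def2-SVP in the gas phase and a barrier is counted from the complex of the two partners. On the order of the two barriers, the blind forecast that the formyl member would have the lower barrier holds: the barrier in electronic energy above the complex of the two partners at ωB97M-V/def2-TZVP//B3LYP-D3(BJ)/def2-SVP in the gas phase for the formyl member, 17.1 kcal/mol, is lower than that for the acetamido member, 28.6 kcal/mol. The blind forecast of 2.0 kcal/mol for the gap by which the formyl member would lie below the other, both barriers taken in electronic energy above the complex of the two partners at ωB97M-V/def2-TZVP//B3LYP-D3(BJ)/def2-SVP in the gas phase, came out 9.5 kcal/mol too small. Set side by side, the barrier in electronic energy above the complex of the two partners at ωB97M-V/def2-TZVP//B3LYP-D3(BJ)/def2-SVP in the gas phase of the acetamido member lies 11.5 kcal/mol above that of the formyl member.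

Now for each transition state. Bond orders are Wiberg bond orders in the IAO basis, at B3LYP-D3(BJ)/def2-SVP. The varied group stands on C3. The bond to ask about next is C8-C3. At this bond, the share of its change in bond order that C8-C3 has made at the transition state of the formyl member, 28%, is smaller than that at the transition state of the acetamido member, 34%. The remaining forming bond is O4-C9, and the two members can then be compared as whole events. Here the two members are about the same in the mean share of their change in bond order that the two forming bonds have made, the share of its change in bond order that O4-C9 has made and the synchronicity, all at the transition state. As for the place on the path, the transition state is early in both members.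

The step ends in the rings `CCC1=NOC[C@@]1(C)C=O` and `CCC1=NOC[C@]1(C)NC(C)=O`. For these two ends of the path, the reaction energy in electronic energy between the minima at the two ends of the path at ωB97M-V/def2-TZVP//B3LYP-D3(BJ)/def2-SVP in the gas phase for the acetamido member, -33.5 kcal/mol, is higher than that for the formyl member, -36.1 kcal/mol.

One more pair of barriers remains. The formyl member shows a barrier of 15.2 kcal/mol in electronic energy above the complex of the two partners at B3LYP-D3(BJ)/def2-SVP in the gas phase for the formyl member. The acetamido member shows a barrier of 26.3 kcal/mol in electronic energy above the complex of the two partners at B3LYP-D3(BJ)/def2-SVP in the gas phase for the acetamido member.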